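I start where the forecaster started. It could see the structures and the bonds that change. It could see no energy, no length and no charge from the calculation. So I put the drawing down before anything else.

The reaction as drawn is `Fc1c(F)c(F)c(-c2cccc[n:3]2)c(F)c1F.[CH2:5]1[O:9][O:7]1>>Fc1c(F)c(F)c(-c2cccc[n+:3]2[O-:9])c(F)c1F.[CH2:5]=[O:7]`. As drawn, from left to right, this step is an oxidation of a pyridine at nitrogen to its N-oxide by a dioxirane. Partner A is `Fc1c(F)c(F)c(-c2cccc[n:3]2)c(F)c1F`, which bears N3, and partner B is `[CH2:5]1[O:9][O:7]1`, which bears C5, O7 and O9.

I read the drawing slowly. Partner A holds a six-membered ring with one nitrogen, N3. The ring carbon next to N3 carries a second six-membered ring, and that second ring bears five fluorine atoms. Partner B is a three-membered ring of one carbon and two oxygens. On the right of the arrow, N3 bears O9, with a formal positive charge on N3 and a formal negative charge on O9. C5 and O7 leave as a separate small molecule with a carbon-oxygen double bond. I list the changes now. N3-O9 forms. O9-O7 breaks. O9-C5 breaks. O7-C5 rises to a double bond.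

Now I retell the forecaster's line of thought, one step at a time. The forecaster pictured N3 attacking O9 and pushing its lone pair into the oxygen-oxygen bond. It reasoned that the fluorinated ring would pull electron density away from N3 and weaken it as a nucleophile. The forecaster judged the ring of partner B to be a very reactive oxidant with nothing to shield it. It reasoned that these two effects would work against each other. The forecaster guessed a barrier from the complex above what a plain electron-rich pyridine would show. It reasoned that a peroxide ring giving way to a carbonyl double bond would make the step strongly downhill. The forecaster concluded that the transition state should come early. It expected O9-O7 to be stretched and still unbroken at the saddle point. It expected O9-C5 to be slightly loosened, since the carbonyl should form mostly beyond the saddle point.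

Now the calculation, and I take the geometry before the energy. I begin with the peroxide bond. The optimised structures give O9-O7 at 1.49 Å at the reactant end of the path and O9-O7 at 1.97 Å at the transition state. The forecast of 1.90 Å for O9-O7 turned out 0.07 Å too short, which counts as a hit.

I move to the other ring bond at O9. Here I find O9-C5 at 1.38 Å at the reactant end of the path and O9-C5 at 1.47 Å at the transition state. The forecast of 1.46 Å for O9-C5 turned out 0.01 Å too short, which counts as a hit.

The new bond remains. I set N3-O9 at 1.74 Å beside N3-O9 at 1.27 Å at the product end of the path.

How far has each bond come? I need a scale for that. The charges are IAO charges and the bond orders are of Wiberg's kind, in the IAO basis, at B3LYP-D3(BJ)/def2-SVP. The saddle point carries a bond order of 0.55 for N3-O9 at the transition state, a bond order of 0.42 for O9-O7 and a bond order of 0.80 for O9-C5. I turn those into progress, bond by bond. N3-O9 has covered 43% of the way to its product bond order. O9-O7 has covered 58% of the way to its product bond order. O9-C5 has covered 17% of the way to its product bond order. The three forming and breaking bonds have made 39% of their change in bond order on average. The blind forecast that the transition state would be early holds: the saddle point is early. Along the path O9-C5 lags behind O9-O7.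

Charges come next, and I take each atom at both points. The nitrogen goes from N3 with a charge of -0.28 e at the reactant end of the path to N3 with a charge of 0.01 e at the transition state. The oxygen that stays with the carbon goes from O7 with a charge of -0.23 e at the reactant end of the path to O7 with a charge of -0.49 e at the transition state.

I check the frontier orbitals as well. The gap from the HOMO of partner A to the LUMO of partner B at B3LYP-D3(BJ)/def2-SVP, 6.3 eV, is larger than the gap from the HOMO of partner B to the LUMO of partner A at B3LYP-D3(BJ)/def2-SVP, 5.9 eV.

Now the energy. Here the level is ωB97M-V/def2-TZVP//B3LYP-D3(BJ)/def2-SVP in the gas phase, energies are told in electronic energy and a barrier is measured from the complex of the two partners, save where something else is named. The step as a whole comes with a reaction energy that comes to -28.4 kcal/mol between the minima at the two ends of the path, in electronic energy at ωB97M-V/def2-TZVP//B3LYP-D3(BJ)/def2-SVP in the gas phase.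

What does the climb cost each partner, and what comes back once they touch? The 1.7 kcal/mol of electronic energy to distort partner A, the 35.2 kcal/mol of electronic energy to distort partner B and the electronic interaction energy of -26.1 kcal/mol between them add up to the barrier of 10.8 kcal/mol in electronic energy above the separated molecules at B3LYP-D3(BJ)/def2-SVP in the gas phase.

One question is left: how high is the climb from the complex? The calculation gives a barrier that comes to 27.6 kcal/mol above the complex of the two partners, in electronic energy at ωB97M-V/def2-TZVP//B3LYP-D3(BJ)/def2-SVP in the gas phase. The blind forecast of 13.0 kcal/mol for the barrier in electronic energy above the complex of the two partners at ωB97M-V/def2-TZVP//B3LYP-D3(BJ)/def2-SVP in the gas phase turned out 14.6 kcal/mol too low.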